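In `C[Se@@:7]([CH2:2][C:5](c1cccc(C#N)c1)=[CH2:6])=[O:8]>>C[Se:7][O:8][CH2:6][C:5](c1cccc(C#N)c1)=[CH2:2]`, Se7 bears a methyl group and O8, and the methylene carbon C2 links it to C5. C5 carries an aryl ring with a cyano group in the meta position, and a double bond to the methylene end C6. Reading across the arrow, C6-O8 forms and C2-Se7 breaks. C5-C2 rises to a double bond, C6-C5 drops to a single bond, and Se7-O8 drops to a single bond as well. The methyl group stays on Se7 and the aryl ring stays on C5. Se7, O8, C6, C5 and C2 are the reacting atoms, and they form a ring of five atoms at the transition state.

As drawn, from left to right, this step is a [2,3]-sigmatropic rearrangement of an allylic sulfoxide or selenoxide (the Mislow-Evans type).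

From these structures one would expect selenium to make the step easy. The forecaster reasoned that the selenium-oxygen bond was weak and that oxygen already carried substantial negative charge. It reasoned that oxygen would attack the alkene end readily. The forecaster argued that the long and soft selenium-carbon bond would break at small cost. The forecaster expected the aryl ring to stabilize reactant and product roughly equally, and it expected the meta cyano group to shift the barrier only slightly. The forecaster judged that the two single bonds to oxygen in the product would be stronger than the bonding of the selenoxide. It concluded that the step should release energy clearly.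

The setting, unless another is named: electronic energy, ωB97M-V/def2-TZVP//B3LYP-D3(BJ)/def2-SVP, the gas phase, with a barrier measured from the reactant at its lowest located minimum. For this step the calculation finds a barrier that comes to 17.4 kcal/mol in electronic energy above the reactant at its lowest located minimum at ωB97M-V/def2-TZVP//B3LYP-D3(BJ)/def2-SVP in the gas phase. The blind forecast of 12.0 kcal/mol for the barrier in electronic energy above the reactant at its lowest located minimum at ωB97M-V/def2-TZVP//B3LYP-D3(BJ)/def2-SVP in the gas phase came out 5.4 kcal/mol too low.

Zero-point energy is the next term, and with it the saddle point stands at a barrier that comes to 16.9 kcal/mol in electronic energy with zero-point energy above the reactant at its lowest located minimum at ωB97M-V/def2-TZVP//B3LYP-D3(BJ)/def2-SVP in the gas phase. Enthalpy comes next, with a barrier that comes to 16.5 kcal/mol in enthalpy above the reactant at its lowest located minimum at ωB97M-V/def2-TZVP//B3LYP-D3(BJ)/def2-SVP in the gas phase. Free energy then brings a barrier that comes to 17.5 kcal/mol in free energy (harmonic, 1 atm) above the reactant at its lowest located minimum at ωB97M-V/def2-TZVP//B3LYP-D3(BJ)/def2-SVP in the gas phase. A change of standard state brings a barrier that comes to 17.5 kcal/mol in free energy (harmonic, 1 M) above the reactant at its lowest located minimum at ωB97M-V/def2-TZVP//B3LYP-D3(BJ)/def2-SVP in the gas phase. The treatment of low modes after Grimme places each vibration's entropy between that of a harmonic oscillator and that of a free rotor, closer to the rotor the softer the vibration, while zero-point energy and enthalpy stay harmonic. That treatment yields a barrier that comes to 17.4 kcal/mol in free energy (low modes after Grimme, 1 atm) above the reactant at its lowest located minimum at ωB97M-V/def2-TZVP//B3LYP-D3(BJ)/def2-SVP in the gas phase. Its counterpart on the other standard state is a barrier that comes to 17.4 kcal/mol in free energy (low modes after Grimme, 1 M) above the reactant at its lowest located minimum at ωB97M-V/def2-TZVP//B3LYP-D3(BJ)/def2-SVP in the gas phase.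

Turning to the level of theory, the barrier in electronic energy above the reactant at its lowest located minimum in the gas phase, always with the saddle point and the minima on both sides as optimised at B3LYP-D3(BJ)/def2-SVP, comes to 10.6 kcal/mol at B3LYP-D3(BJ)/def2-SVP, 11.6 kcal/mol at B3LYP/6-31G(d), 12.9 kcal/mol at PBE0-D3(BJ)/def2-SVP, 18.9 kcal/mol at ωB97X-D/def2-TZVP and 17.4 kcal/mol at ωB97M-V/def2-TZVP. In electronic energy in the gas phase, the change from B3LYP-D3(BJ)/def2-SVP to PBE0-D3(BJ)/def2-SVP//B3LYP-D3(BJ)/def2-SVP raises the barrier, counted from the reactant at its lowest located minimum, by 2.3 kcal/mol. In electronic energy in the gas phase, the change from B3LYP-D3(BJ)/def2-SVP to ωB97X-D/def2-TZVP//B3LYP-D3(BJ)/def2-SVP raises the barrier, counted from the reactant at its lowest located minimum, by 8.3 kcal/mol.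

The medium is the last thing varied. The barrier, counted from the reactant at its lowest located minimum, rises by 2.0 kcal/mol on the way from the gas phase into a conductor-like polarizable continuum model of acetonitrile, at B3LYP-D3(BJ)/def2-SVP, in electronic energy. The barrier, counted from the reactant at its lowest located minimum, rises by 1.8 kcal/mol on the way from the gas phase into the SMD (solvation model based on density) continuum model of acetonitrile, at B3LYP-D3(BJ)/def2-SVP, in electronic energy. The barrier, counted from the reactant at its lowest located minimum, moves by 0.8 kcal/mol on the way from the gas phase into the SMD (solvation model based on density) continuum model of toluene, at B3LYP-D3(BJ)/def2-SVP, in electronic energy: the two values count as about the same.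

The path ends with a reaction energy that comes to -15.2 kcal/mol in electronic energy between the minima at the two ends of the path at ωB97M-V/def2-TZVP//B3LYP-D3(BJ)/def2-SVP in the gas phase. The geometry's own level yields a reaction energy that comes to -19.5 kcal/mol in electronic energy between the minima at the two ends of the path at B3LYP-D3(BJ)/def2-SVP in the gas phase. The calculation also reports a reaction energy that comes to -13.6 kcal/mol in electronic energy between the reactant and the product, each at its lowest located minimum at ωB97M-V/def2-TZVP//B3LYP-D3(BJ)/def2-SVP in the gas phase. The blind forecast of -16.0 kcal/mol for the reaction energy in electronic energy between the reactant and the product, each at its lowest located minimum at ωB97M-V/def2-TZVP//B3LYP-D3(BJ)/def2-SVP in the gas phase came out 2.4 kcal/mol too low.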